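Which groups sit on the reacting atoms? In `C[N:7]=[N+:2]=[N-:3].C[C:6]#[C:1]c1cccc(Cl)c1>>C[n:7]1[n:2][n:3][c:1](-c2cccc(Cl)c2)[c:6]1C`, N7 of methyl azide bears the methyl group, and N3, at the other end of the azide chain, bears no group. In the alkyne, C6 bears a methyl group and C1 a phenyl ring with a chlorine meta to the point of attachment.

The step drawn here, read from left to right, is a 1,3-dipolar cycloaddition of an azide to an alkyne.

What stands on each side? On the left are two molecules: the azide, a chain of the three nitrogens N7, N2 and N3 drawn with a positive charge on N2 and a negative charge on N3, and the alkyne, with its triple bond C6-C1. On the right is one molecule, a triazole, whose ring of five atoms holds N7, N2, N3, C1 and C6 and is drawn with no formal charge.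

Which bonds are new, and which are gone? Two bonds form: N7-C6 and N3-C1. Nothing breaks outright: the triple bond C6-C1 and the nitrogen bonds N7-N2 and N2-N3 become bonds of the ring.

Where do the groups end up? The methyl groups stand on the neighbouring ring atoms N7 and C6, and the chlorophenyl ring stands on C1, next to the unsubstituted N3.

One set of geometries, optimised at B3LYP-D3(BJ)/def2-SVP, serves both levels; the energies are electronic, in the gas phase; by reaction energy is meant the difference between the separate, relaxed molecules of the two sides. For this step the calculation gives a reaction energy of -66.2 kcal/mol at B3LYP/def2-SVP and of -73.7 kcal/mol at B3LYP-D3(BJ)/def2-SVP: the reaction energy shifts by -7.5 kcal/mol. Over 427 counted steps of this class, the median shift is -6.7 kcal/mol, with eight of ten between -8.2 kcal/mol and -5.3 kcal/mol; this step is among those counted and lies inside that span. Given a further step of the class, take 6.7 kcal/mol off the value at B3LYP/def2-SVP, and the result estimates its reaction energy at B3LYP-D3(BJ)/def2-SVP, with a margin of 1.5 kcal/mol (how far the span above reaches from its median); that margin is on the change of level alone. Worked on this step, -66.2 kcal/mol less 6.7 kcal/mol makes -72.9 kcal/mol; at B3LYP-D3(BJ)/def2-SVP the calculation gives -73.7 kcal/mol; the difference, 0.8 kcal/mol, is inside the margin.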